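Let us start with what has to change on the board: `CC(=O)[C:7](/[CH:6]=[CH:9]\[CH:5]=[CH:3]\C)=[C:1]=O>>CC(=O)[C:7]1=[CH:6][CH:9]=[CH:5][C@@H:3](C)[C:1]1=O`. One new bond has to be made, C1-C3, and nothing in the drawing is cut. C1 is the ketene carbon, the one bearing the oxygen, and C3 is the chain end that carries the methyl group. Around that new bond the double bonds shift. C1-C7 drops to a single bond. C5-C3 drops to a single bond, and so does C6-C9. C7-C6 rises to a double bond, and C9-C5 rises to a double bond. C1 keeps its double bond to oxygen, and C7 keeps the acetyl group. Walk from C1 through C7, C6, C9 and C5 to C3, and the chain has closed on itself. The product, `CC(=O)C1=CC=C[C@@H](C)C1=O`, carries a six-membered ring. As drawn, from left to right, this step is a six-electron ring closure of a dienylketene to a cyclohexa-2,4-dienone.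

Between these two structures stands a saddle point, and we want its height. But what does "the barrier" mean here? From which point do we count it? And how far does the number move when the geometries stay put and only the level changes?

Let us fix a convention: energies are given in electronic energy at ωB97M-V/def2-TZVP//B3LYP-D3(BJ)/def2-SVP in the gas phase, unless something else is named, and a barrier is counted from the reactant at its lowest located minimum. On that footing, the closure needs a barrier of 11.3 kcal/mol in electronic energy above the reactant at its lowest located minimum at ωB97M-V/def2-TZVP//B3LYP-D3(BJ)/def2-SVP in the gas phase.

Now the starting point of the count. This is one molecule closing on itself, so there are no separated partners to worry about. The path from the saddle point runs to a minimum at its reactant end, and that minimum is a starting point of its own. Counted from that point, the calculation has a barrier of 9.9 kcal/mol in electronic energy above the minimum at the reactant end of the path at ωB97M-V/def2-TZVP//B3LYP-D3(BJ)/def2-SVP in the gas phase.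

Next comes the level of theory. We hold the geometries still and change only the method that prices them. With the saddle point and the minima on both sides kept as optimised at B3LYP-D3(BJ)/def2-SVP, the barrier in electronic energy above the reactant at its lowest located minimum in the gas phase comes to 8.3 kcal/mol at B3LYP-D3(BJ)/def2-SVP, 10.5 kcal/mol at B3LYP/6-31G(d), 7.8 kcal/mol at B3LYP-D3(BJ)/6-31G(d), 12.5 kcal/mol at ωB97X-D/def2-TZVP and 11.3 kcal/mol at ωB97M-V/def2-TZVP.

Now the shifts one by one, each against the level of the geometries. Going from B3LYP-D3(BJ)/def2-SVP to B3LYP/6-31G(d)//B3LYP-D3(BJ)/def2-SVP, in electronic energy in the gas phase, raises the barrier, counted from the reactant at its lowest located minimum, by 2.2 kcal/mol. Along the same line, going from B3LYP-D3(BJ)/def2-SVP to B3LYP-D3(BJ)/6-31G(d)//B3LYP-D3(BJ)/def2-SVP, in electronic energy in the gas phase, moves the barrier, counted from the reactant at its lowest located minimum, by 0.5 kcal/mol, which counts as about the same. The third comparison runs the same way: going from B3LYP-D3(BJ)/def2-SVP to ωB97X-D/def2-TZVP//B3LYP-D3(BJ)/def2-SVP, in electronic energy in the gas phase, raises the barrier, counted from the reactant at its lowest located minimum, by 4.2 kcal/mol.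

That leaves where the step leads. The closure has a reaction energy in electronic energy between the minima at the two ends of the path at B3LYP-D3(BJ)/def2-SVP in the gas phase that comes to -23.4 kcal/mol. The step also has a reaction energy in electronic energy between the minima at the two ends of the path at ωB97M-V/def2-TZVP//B3LYP-D3(BJ)/def2-SVP in the gas phase that comes to -23.3 kcal/mol.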